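The bonds to be made in `C/[N:9]=[N+:6](\C)[N-:5]C(=O)C(F)(F)F.CO[C:7](C)=[CH2:3]>>CO[C@@:7]1(C)[N:9](C)[N:6](C)[N:5](C(=O)C(F)(F)F)[CH2:3]1` are N9-C7 and N5-C3, and no bond is broken outright: N9-N6 and C7-C3 are the two reacting double bonds of the starting structures, and each drops to a single bond. The partner on the left is a chain of three nitrogen atoms. N9 carries a methyl group and is joined by the double bond to N6. N6 carries a second methyl group and the formal positive charge. N5 stands at the other end of the chain, bears the formal negative charge and holds a carbonyl group whose carbon carries a trifluoromethyl group. The other partner is a small alkene: C7 bears a methoxy group and a methyl group, and C3 is its unsubstituted methylene end. The two ends of the nitrogen chain, N9 and N5, are the atoms that take up the alkene, while N6 stands between them and receives no new bond. The pairing as drawn runs thus: N9, the end with the methyl group, is joined to C7, the carbon with the methoxy group, and N5, the end with the carbonyl group, is joined to C3. In the product, C3 is a ring methylene group between C7 and N5. C7 has four different substituents, namely the methoxy oxygen, the methyl group, N9 and C3, and is drawn as a stereocentre. All three nitrogen atoms are neutral in the product as drawn, so the formal charges of the starting chain are gone. The drawn product holds a five-membered ring of three nitrogen atoms and two carbon atoms. Both new bonds belong to this one step, and its transition state has the endo shape. Endo and exo go by the alkene's methyl group here, and not by its ether group. How high is the saddle point of this step?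

Each number in a solvent rests on single points at the gas-phase geometries, in electronic energy at B3LYP-D3(BJ)/def2-SVP, and is set against the gas phase; the barrier is counted from the complex of the two partners; up to 0.5 kcal/mol counts as about the same. For this step the calculation gives a barrier of 18.8 kcal/mol in the gas phase. In the conductor-like model acetonitrile raises the barrier by 2.6 kcal/mol and toluene raises it by 1.4 kcal/mol. In SMD acetonitrile raises the barrier by 2.5 kcal/mol and toluene raises it by 0.7 kcal/mol. The two continuum models part most for toluene: SMD gives a barrier 0.7 kcal/mol lower than the conductor-like model. The charges are IAO charges. The labelled atoms are N9, N6 and N5 of the nitrogen chain and C7 and C3 of the alkene; at them N9-C7 and N5-C3 form, and N9-N6 and C7-C3 each drop to a single bond. Signs aside, the labelled atoms bear 0.34 e less charge at the transition state than at the reactant end of the path. Take 100 steps computed alike whose labelled atoms bear over 0.10 e less charge, signs aside, at the transition state: acetonitrile in the conductor-like model lowers the barrier in 31 of them, leaves it about the same in 35 and raises it in 34; this step is among the 34 with the higher barrier; in SMD acetonitrile raises this step's barrier.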